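Let's begin with what these two paths share. Both start from the same pair of molecules, `C/[N+:9]([O-:6])=[CH:4]/c1ccccc1F` and `c1coc([C:3]#[CH:1])c1`, so take a moment and read them atom by atom. In the molecule with the fluorine, N9 carries a methyl group and a positive formal charge, O6 carries a negative formal charge, and N9 is double-bonded to C4, which holds a hydrogen and the fluorinated benzene ring. In the other molecule, a triple bond joins C1 and C3. C1 holds only a hydrogen, and C3 holds the furan ring.

What must happen? Both paths make two new bonds and close a ring of five atoms: C4, N9 and O6 from one molecule, C1 and C3 from the other. In both, C4-N9 drops to a single bond and C1-C3 drops to a double bond.

So where do the paths part? You only have to ask which atom meets which. On the substituted carbon at oxygen path, C4-C1 forms and O6-C3 forms, giving `C[N:9]1[O:6][C:3](c2ccco2)=[CH:1][C@@H:4]1c1ccccc1F`. On the substituted carbon at carbon path, C4-C3 forms and O6-C1 forms, giving `C[N:9]1[O:6][CH:1]=[C:3](c2ccco2)[C@H:4]1c1ccccc1F`. Compare the two drawings: the furan ring stands on the carbon bonded to O6 in one product and on the carbon bonded to C4 in the other.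

That leaves three open questions for you. How far have the new bonds come at each transition state? How high is each barrier? And how do the two products compare in energy?

Take the substituted carbon at oxygen path. At each transition state in this case, the reacting atoms form a ring of five atoms. In the calculation, this saddle point has lengths of 2.12 Å for C4-C1 and 2.20 Å for O6-C3 at the transition state of the substituted carbon at oxygen path. One convention for what comes next: bond orders are Wiberg bond orders in the IAO basis, at B3LYP-D3(BJ)/def2-SVP. How far has each new bond come? C4-C1 has covered 38% of the way to its product bond order at the transition state of the substituted carbon at oxygen path, and O6-C3 has covered 26% of the way to its product bond order.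

Now turn to the substituted carbon at carbon path and ask the same things. The optimised saddle point here shows lengths of 2.28 Å for C4-C3 and 1.97 Å for O6-C1 at the transition state of the substituted carbon at carbon path. And the progress? C4-C3 has covered 30% of the way to its product bond order, and O6-C1 has covered 36% of the way to its product bond order. Where do these saddle points lie along their paths? The transition state is early in both paths.

Next you need the energies, and here is the convention for them: unless something else is named, an energy here is an electronic energy at ωB97M-V/def2-TZVP on geometries from B3LYP-D3(BJ)/def2-SVP in the gas phase and a barrier is counted from the separated molecules. How high are the two barriers, then? In the calculation, going from the substituted carbon at oxygen path to the substituted carbon at carbon path lowers the barrier in electronic energy above the separated molecules at ωB97M-V/def2-TZVP//B3LYP-D3(BJ)/def2-SVP in the gas phase by 2.1 kcal/mol, from 14.9 kcal/mol to 12.8 kcal/mol. Of the two, the substituted carbon at carbon path is favoured over the substituted carbon at oxygen path, of the paths computed.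

What about the products you drew at the start? Here the reaction energy in electronic energy between the separate, relaxed molecules of the two sides at ωB97M-V/def2-TZVP//B3LYP-D3(BJ)/def2-SVP in the gas phase on the substituted carbon at oxygen path, -49.4 kcal/mol, and that on the substituted carbon at carbon path, -49.6 kcal/mol, are about the same.

Finally, put the two barriers side by side once again: the barrier in electronic energy above the separated molecules at B3LYP-D3(BJ)/def2-SVP in the gas phase on the substituted carbon at oxygen path, 10.8 kcal/mol, is higher than that on the substituted carbon at carbon path, 8.2 kcal/mol.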